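`C/[N:8]=[N+:1](\C)[N-:4]C(=O)C(F)(F)F.COC(=O)O[CH:3]=[CH2:2]`

I start with the groups. N4 carries a trifluoroacetyl group and a formal negative charge. N1 carries a methyl group and a formal positive charge. N8 carries a methyl group too. On the other partner, C3 carries the methoxycarbonyloxy group through oxygen, and C2 is a bare methylene end. Now the whole step as drawn: `C/[N:8]=[N+:1](\C)[N-:4]C(=O)C(F)(F)F.COC(=O)O[CH:3]=[CH2:2]>>COC(=O)O[C@@H:3]1[N:4](C(=O)C(F)(F)F)[N:1](C)[N:8](C)[CH2:2]1`.

The step drawn here, read from left to right, is a 1,3-dipolar cycloaddition of an azimine to an alkene.

I read off the changes. Two bonds form, N8-C2 and N4-C3. N8-N1 drops to a single bond. C2-C3 drops to a single bond. The product is a five-membered ring of N1, N4, C3, C2 and N8.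

What does a forecaster make of this? The forecaster reasoned that the dipole should be inherently reactive. It reasoned that the nitrogen-nitrogen pi bonding given up should be weak. The forecaster expected the enol-type alkene to raise the donor orbital. It reasoned that the orbital gap should stay modest. The forecaster expected the trifluoroacetyl group to damp the anionic end somewhat. The forecaster concluded that the climb should be easier than for an unactivated alkene with an azide. For the overall change, the forecaster argued that a charge-separated nitrogen chain becoming a saturated ring should be strongly downhill. It expected three adjacent nitrogen lone pairs in a small ring to give some of that back. It also expected lost conjugation between N4 and the acyl group to temper the result, but that premise is mistaken: N4 is an amide nitrogen in the product, so the conjugation is only weakened.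

I want the height of the saddle point now. Barriers are counted from the separated molecules; unless something else is named they are given in electronic energy, in the gas phase, at ωB97M-V/def2-TZVP//B3LYP-D3(BJ)/def2-SVP. The calculation gives an 11.9 kcal/mol barrier in electronic energy above the separated molecules at ωB97M-V/def2-TZVP//B3LYP-D3(BJ)/def2-SVP in the gas phase. The blind forecast of 14.0 kcal/mol for the barrier in electronic energy above the separated molecules at ωB97M-V/def2-TZVP//B3LYP-D3(BJ)/def2-SVP in the gas phase came out 2.1 kcal/mol too high.

I commit to that zero and walk through the kinds of energy. Zero-point energy is the vibrational energy that a molecule keeps even at absolute zero. With it I reach a 13.1 kcal/mol barrier in electronic energy with zero-point energy above the separated molecules at ωB97M-V/def2-TZVP//B3LYP-D3(BJ)/def2-SVP in the gas phase. For enthalpy I get a 12.4 kcal/mol barrier in enthalpy above the separated molecules at ωB97M-V/def2-TZVP//B3LYP-D3(BJ)/def2-SVP in the gas phase. Free energy shows a 27.4 kcal/mol barrier in free energy (harmonic, 1 atm) above the separated molecules at ωB97M-V/def2-TZVP//B3LYP-D3(BJ)/def2-SVP in the gas phase. The low-mode treatment gives a 28.0 kcal/mol barrier in free energy (low modes after Grimme, 1 atm) above the separated molecules at ωB97M-V/def2-TZVP//B3LYP-D3(BJ)/def2-SVP in the gas phase. Changing the standard state gives a 26.1 kcal/mol barrier in free energy (low modes after Grimme, 1 M) above the separated molecules at ωB97M-V/def2-TZVP//B3LYP-D3(BJ)/def2-SVP in the gas phase. The harmonic treatment in that state has a 25.5 kcal/mol barrier in free energy (harmonic, 1 M) above the separated molecules at ωB97M-V/def2-TZVP//B3LYP-D3(BJ)/def2-SVP in the gas phase.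

Now I keep the geometries and swap the level. The barrier in electronic energy above the separated molecules in the gas phase, always with the saddle point and the minima on both sides as optimised at B3LYP-D3(BJ)/def2-SVP, comes to 4.0 kcal/mol at B3LYP-D3(BJ)/def2-SVP, 6.8 kcal/mol at M06-2X/6-31G(d), 13.2 kcal/mol at M06-2X/def2-TZVP, 11.1 kcal/mol at ωB97X-D/6-311+G(d,p) and 11.9 kcal/mol at ωB97M-V/def2-TZVP. I take the shifts one at a time. In electronic energy in the gas phase, the change from B3LYP-D3(BJ)/def2-SVP to M06-2X/6-31G(d)//B3LYP-D3(BJ)/def2-SVP raises the barrier, counted from the separated molecules, by 2.8 kcal/mol. Next, in electronic energy in the gas phase, the change from B3LYP-D3(BJ)/def2-SVP to M06-2X/def2-TZVP//B3LYP-D3(BJ)/def2-SVP raises the barrier, counted from the separated molecules, by 9.2 kcal/mol. Then, in electronic energy in the gas phase, the change from B3LYP-D3(BJ)/def2-SVP to ωB97X-D/6-311+G(d,p)//B3LYP-D3(BJ)/def2-SVP raises the barrier, counted from the separated molecules, by 7.1 kcal/mol.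

Solvent comes at the end of this walk. Going from the gas phase to a conductor-like polarizable continuum model of toluene at B3LYP-D3(BJ)/def2-SVP, in electronic energy, raises the barrier, counted from the separated molecules, by 2.3 kcal/mol. Next, going from the gas phase to the SMD (solvation model based on density) continuum model of toluene at B3LYP-D3(BJ)/def2-SVP, in electronic energy, moves the barrier, counted from the separated molecules, by 0.1 kcal/mol, which counts as about the same. Then, going from the gas phase to a conductor-like polarizable continuum model of acetonitrile at B3LYP-D3(BJ)/def2-SVP, in electronic energy, raises the barrier, counted from the separated molecules, by 3.8 kcal/mol. And going from the gas phase to the SMD (solvation model based on density) continuum model of acetonitrile at B3LYP-D3(BJ)/def2-SVP, in electronic energy, raises the barrier, counted from the separated molecules, by 2.1 kcal/mol.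

Where does the step lead? The path closes with a reaction energy in electronic energy between the minima at the two ends of the path at B3LYP-D3(BJ)/def2-SVP in the gas phase that comes to -31.5 kcal/mol. It also has a reaction energy in electronic energy between the minima at the two ends of the path at ωB97M-V/def2-TZVP//B3LYP-D3(BJ)/def2-SVP in the gas phase that comes to -35.4 kcal/mol. The step shows a reaction energy in electronic energy between the separate, relaxed molecules of the two sides at ωB97M-V/def2-TZVP//B3LYP-D3(BJ)/def2-SVP in the gas phase that comes to -47.5 kcal/mol. The blind forecast of -31.0 kcal/mol for the reaction energy in electronic energy between the separate, relaxed molecules of the two sides at ωB97M-V/def2-TZVP//B3LYP-D3(BJ)/def2-SVP in the gas phase came out 16.5 kcal/mol too high.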